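One bond has to be broken in `C[C@H:5]1[S:6][CH:4]=[C:9]1F>>C/[CH:5]=[C:9](\F)[CH:4]=[S:6]`, S6-C5, and no bond forms between atoms that start apart. As drawn, from left to right, this step is a four-electron ring opening of a 2H-thiete. The reactant is a four-membered ring of S6, C4, C9 and C5, with a double bond between C4 and C9. C5 carries a methyl group and a hydrogen and is a stereocentre; C9 carries the fluorine; C4 carries a hydrogen. With S6-C5 broken, the ring is open and the product is a chain, a thioaldehyde with an alkene beside it. C4-C9 drops to a single bond. S6-C4 rises to a double bond, the carbon-sulfur double bond of the thioaldehyde. C9-C5 rises to a double bond, drawn with the methyl group and the fluorine on the same side. The barriers told here are electronic energies, all at B3LYP-D3(BJ)/def2-SVP; barriers are heights above the reactant at its lowest located minimum; nothing was optimised in a solvent model: the gas-phase geometries are kept, and the energy in such a model is computed on them as they are. The barrier of this step is 22.6 kcal/mol in the gas phase, 22.0 kcal/mol in a conductor-like polarizable continuum model of toluene; that makes a shift of -0.6 kcal/mol. With 106 steps of this class counted, the median of the shifts is -0.6 kcal/mol, and -1.1 kcal/mol to -0.1 kcal/mol is the span of eight in ten; this step, itself counted, lies within that span. As for a further step of this class, the estimate of the barrier in the conductor-like model of toluene is the value in the gas phase less 0.6 kcal/mol; the margin on that is 0.5 kcal/mol (so far does the span reach from its median); what the margin covers is the shift's spread among the counted steps, not a model's error; at 0.5 kcal/mol the margin is over half of the median's 0.6 kcal/mol: the rule says which way the barrier shifts rather than how far. Put to this step, the rule gives 22.6 kcal/mol less 0.6 kcal/mol, or 22.0 kcal/mol: to the tenth the barrier computed in the conductor-like model of toluene; had nothing been taken off, 0.6 kcal/mol would lie between the two.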